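`CC[C:6]#[N+:1][O-:8].C[C:5]#[C:3]Br>>CC[c:6]1[n:1][o:8][c:3](Br)[c:5]1C`

`CC[C:6]#[N+:1][O-:8].CS[C:3]#[C:5]C>>CC[c:6]1[n:1][o:8][c:3](SC)[c:5]1C`

Read from left to right, both reactions drawn here are of one class: each is a 1,3-dipolar cycloaddition of a nitrile oxide to an alkyne.

The single change between the two structures is the group on C3 of the alkyne: a bromine atom in the bromo member, a sulfur atom carrying a methyl group in the methylthio member. The nitrile oxide is the same in both, `CC[C:6]#[N+:1][O-:8]`, with an ethyl group on C6, a triple bond from C6 to N1, a formal positive charge on N1 and a formal negative charge on O8. The alkynes are `C[C:5]#[C:3]Br` and `CS[C:3]#[C:5]C`, each with a triple bond between C5 and C3 and a methyl group on C5. In each reaction two bonds form, C6-C5 and O8-C3. No atom leaves, and the triple bonds C6-N1 and C5-C3 of the reactants stand as ring bonds in the product. The group that differs is attached directly to C3, one of the two carbon atoms of the alkyne that acquire a new bond. The products are the isoxazoles `CC[c:6]1[n:1][o:8][c:3](Br)[c:5]1C` and `CC[c:6]1[n:1][o:8][c:3](SC)[c:5]1C`, each with a ring of five atoms, N1, O8, C3, C5 and C6, and with the ethyl group, the methyl group and the varied group still on their original carbon atoms.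

Which barrier is the lower is said only for gaps over 1.0 kcal/mol; both members' barriers are counted from the separated molecules; each structure is the one optimised at B3LYP-D3(BJ)/def2-SVP, whatever the level of its energy; the kind of energy and the medium stay the same throughout: electronic energy, in the gas phase.

The bromo member comes to a barrier of 14.3 kcal/mol at B3LYP-D3(BJ)/def2-SVP, the methylthio member to one of 11.8 kcal/mol; between the two lies a gap of 2.5 kcal/mol, the methylthio member being the lower.

At B3LYP-D3(BJ)/def2-TZVP the calculation gives 16.4 kcal/mol for the bromo member and 14.4 kcal/mol for the methylthio member: the two lie 2.0 kcal/mol apart, and the methylthio member has the lower barrier.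

The change from B3LYP-D3(BJ)/def2-SVP to B3LYP-D3(BJ)/def2-TZVP moves the bromo member's barrier by +2.1 kcal/mol and the methylthio member's by +2.6 kcal/mol: the gap (the methylthio member's barrier less the bromo member's) goes from -2.5 kcal/mol to -2.0 kcal/mol and so moves by 0.5 kcal/mol.

Among 342 counted pairs that 234 reactions of the class form, by size, the median move is 2.6 kcal/mol for a barrier and 0.3 kcal/mol for a gap, and eight gaps of ten move by 0.8 kcal/mol or less; the order that is called at B3LYP-D3(BJ)/def2-SVP, in 180 pairs, stands at B3LYP-D3(BJ)/def2-TZVP in 157, is turned round in none and is too close to call in 23; this pair is one of those counted.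

For a further pair of this class, take the gap at B3LYP-D3(BJ)/def2-SVP as the estimate of the gap at B3LYP-D3(BJ)/def2-TZVP, usually to within 0.8 kcal/mol; a single barrier is another matter: its median move, 2.6 kcal/mol, is at least twice the gap's, 0.3 kcal/mol; these numbers are on the change of level alone, not on how true either level is.

Here the gap moves by 0.5 kcal/mol, which is within the allowance of 0.8 kcal/mol; the pair's order holds: the methylthio member has the lower barrier at B3LYP-D3(BJ)/def2-SVP and at B3LYP-D3(BJ)/def2-TZVP.

How often such an estimate holds was counted on some computed cases of the class; for further cases it may hold less often.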